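`C/[CH:9]=[CH:8]\[CH2:1][O:5]/[CH:4]=[CH:7]/c1ccc(Cl)cc1`

Notes to self: one saddle point, several barriers. C7 carries a para-chlorophenyl ring, C9 carries a methyl group, and O5 links C1 to C4 as an ether oxygen. C4 and C7 share a double bond, and so do C8 and C9, with C1 the methylene between O5 and C8. The drawn step: `C/[CH:9]=[CH:8]\[CH2:1][O:5]/[CH:4]=[CH:7]/c1ccc(Cl)cc1>>C[C@H:9]([CH:8]=[CH2:1])[C@H:7](c1ccc(Cl)cc1)[CH:4]=[O:5]`. The step drawn here, read from left to right, is a Claisen-type [3,3]-sigmatropic rearrangement of an allyl vinyl or allyl aryl ether, sulfide or amine.

Reading across the arrow, C7-C9 forms and O5-C1 breaks. C4-O5 rises to a double bond and C1-C8 rises to a double bond, while C7-C4 drops to a single bond and C8-C9 drops to a single bond. C7 ends up bearing the aryl ring and the aldehyde group, and C9 the methyl group and a terminal vinyl group. The reacting atoms form a ring of six atoms at the transition state, a boat.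

From the structures one would expect the aryl ring on C7 to lower the barrier somewhat through its conjugation with the neighbouring double bond. The forecaster reasoned that the methyl group on C9 would get in the way of the forming bond. The boat should suffer from eclipsing along that bond and, the forecaster mistakenly thought, from flagpole contacts between the aryl group and the allyl fragment, though the flagpole positions are on C4 and C8, not on the aryl-bearing C7. The forecaster judged that the aryl help would partly offset this boat penalty. For the overall energy, the forecaster reasoned that forming the aldehyde would be strongly favorable. It expected the lost aryl conjugation and the less substituted terminal vinyl group to trim that gain.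

Now the climb needs a convention. The setting, unless another is named: electronic energy, ωB97M-V/def2-TZVP//B3LYP-D3(BJ)/def2-SVP, the gas phase, with a barrier measured from the reactant at its lowest located minimum. The calculation gives a barrier of 36.1 kcal/mol in electronic energy above the reactant at its lowest located minimum at ωB97M-V/def2-TZVP//B3LYP-D3(BJ)/def2-SVP in the gas phase. The blind forecast of 30.0 kcal/mol for the barrier in electronic energy above the reactant at its lowest located minimum at ωB97M-V/def2-TZVP//B3LYP-D3(BJ)/def2-SVP in the gas phase turned out 6.1 kcal/mol too low.

Every barrier from here on belongs to this same saddle point, each in a different kind of energy. Zero-point energy comes in next, giving a barrier of 34.2 kcal/mol in electronic energy with zero-point energy above the reactant at its lowest located minimum at ωB97M-V/def2-TZVP//B3LYP-D3(BJ)/def2-SVP in the gas phase. Enthalpy gives a barrier of 33.9 kcal/mol in enthalpy above the reactant at its lowest located minimum at ωB97M-V/def2-TZVP//B3LYP-D3(BJ)/def2-SVP in the gas phase. The harmonic treatment of free energy yields a barrier of 36.6 kcal/mol in free energy (harmonic, 1 atm) above the reactant at its lowest located minimum at ωB97M-V/def2-TZVP//B3LYP-D3(BJ)/def2-SVP in the gas phase. Handling the low modes after Grimme yields a barrier of 35.5 kcal/mol in free energy (low modes after Grimme, 1 atm) above the reactant at its lowest located minimum at ωB97M-V/def2-TZVP//B3LYP-D3(BJ)/def2-SVP in the gas phase.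

The standard state of a free energy for dissolved species is the fixed concentration to which each value refers, taken in place of a fixed pressure. On that footing the harmonic treatment stands at a barrier of 36.6 kcal/mol in free energy (harmonic, 1 M) above the reactant at its lowest located minimum at ωB97M-V/def2-TZVP//B3LYP-D3(BJ)/def2-SVP in the gas phase. The Grimme treatment stands at a barrier of 35.5 kcal/mol in free energy (low modes after Grimme, 1 M) above the reactant at its lowest located minimum at ωB97M-V/def2-TZVP//B3LYP-D3(BJ)/def2-SVP in the gas phase.

Last, where the step leads. The path ends with a reaction energy of -13.5 kcal/mol in electronic energy between the minima at the two ends of the path at ωB97M-V/def2-TZVP//B3LYP-D3(BJ)/def2-SVP in the gas phase. The same two ends also carry a reaction energy of -9.4 kcal/mol in electronic energy between the minima at the two ends of the path at B3LYP-D3(BJ)/def2-SVP in the gas phase. The calculation also has a reaction energy of -14.9 kcal/mol in electronic energy between the reactant and the product, each at its lowest located minimum at ωB97M-V/def2-TZVP//B3LYP-D3(BJ)/def2-SVP in the gas phase. The blind forecast of -15.0 kcal/mol for the reaction energy in electronic energy between the reactant and the product, each at its lowest located minimum at ωB97M-V/def2-TZVP//B3LYP-D3(BJ)/def2-SVP in the gas phase turned out 0.1 kcal/mol too low, which counts as a hit.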